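Start at the reactant end of the path, with the two partners exactly as drawn: `O=C1CC/[N+:2](=[CH:5]\C2CCC2)[N-:9]1.C[CH:7]=[O:8]>>C[C@H:7]1[C@H:5](C2CCC2)[N:2]2CCC(=O)[N:9]2[O:8]1`. The step drawn here, read from left to right, is a 1,3-dipolar cycloaddition of an azomethine imine to a carbonyl group. This way round is one of two ways in which these two partners could add; calculation alone does not settle which way such partners take in an experiment.

Trust only what the drawing shows, so read it atom by atom. One partner is a five-membered ring that holds a carbonyl group and two methylene groups. N2 carries the formal positive charge and is joined by a double bond to C5, which bears a hydrogen and a cyclobutyl group. N9 carries the formal negative charge and is bonded to N2 and to the carbonyl carbon of the ring. The other partner is an aldehyde: C7 bears the methyl group and a hydrogen, and is joined by a double bond to O8.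

Comparing the two sides of the drawing, two bonds form, C5-C7 and N9-O8. C5-N2 drops to a single bond, and C7-O8 drops to a single bond. A new ring closes through C5, N2, N9, O8 and C7, while the cyclobutyl group stays on C5 and the methyl group stays on C7.

Terms come next: the level is B3LYP-D3(BJ)/def2-SVP in the gas phase, the energies are given in electronic energy and a barrier is counted from the complex of the two partners, unless something else is named. For the bonds, bond orders are Wiberg bond orders in the IAO basis and charges are IAO charges.

Now look at the atoms that must meet. How far apart do C5 and C7 stand, and N9 and O8, on the climb? At 25% of the stretch of the path in which the bonds change, the electronic energy at B3LYP-D3(BJ)/def2-SVP in the gas phase is 16.1 kcal/mol above the complex of the two partners, with C5-C7 at 2.35 Å (bond order 0.13), N9-O8 at 2.45 Å (0.07).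

Where, then, does the transition state lie? The transition state comes at 64% of the stretch of the path in which the bonds change. Is that place early or late, once the bond orders of C5-C7 and N9-O8 are consulted? Early or late is judged here by the bond orders: on average the two forming bonds have come 56% of their way at the transition state (early under 40%, late over 60%), which makes it central; the place on the way, in per cent of the stretch, is a second measure.

How high is that saddle point? The calculation finds a 28.1 kcal/mol barrier in electronic energy above the complex of the two partners at B3LYP-D3(BJ)/def2-SVP in the gas phase. Beside it stands a 28.6 kcal/mol barrier in electronic energy above the complex of the two partners at ωB97M-V/def2-TZVP//B3LYP-D3(BJ)/def2-SVP in the gas phase.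

At the saddle point itself, which of C5-C7 and N9-O8 is further along? At the transition state, C5-C7 is further along than N9-O8. And over the path as a whole, do the two change together or one after the other? Along the path N9-O8 lags behind C5-C7. Where does each of them reach its midpoint? C5-C7 is half changed at 52% of the stretch of the path in which the bonds change, and N9-O8 is half changed at 73% of that stretch. The path runs in one stage.

One check remains, on the same atoms. What do C5-C7 and N9-O8 show at the close of the stretch? At 98% of the stretch of the path in which the bonds change, the electronic energy at B3LYP-D3(BJ)/def2-SVP in the gas phase is 25.4 kcal/mol above the complex of the two partners, with C5-C7 at 1.58 Å (bond order 0.92), N9-O8 at 1.65 Å (0.74). Next comes a reaction energy of 24.1 kcal/mol in electronic energy between the minima at the two ends of the path at B3LYP-D3(BJ)/def2-SVP in the gas phase. With the geometries unchanged, a better level, ωB97M-V/def2-TZVP, gives this step a reaction energy of +16.3 kcal/mol.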